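What do the drawn structures show? In `C[Si](C)(C)[C:6]([S:3][CH2:4][CH:1]=[CH2:8])=[CH2:7]` the sulfur S3 carries two groups. One is an allyl group, made of C4, C1 and C8. The other is a vinyl group, in which C6 bears a trimethylsilyl group and a double bond to the methylene end C7. The ends C7 and C8 carry hydrogens alone.

Which bonds must change to reach `C[Si](C)(C)[C:6](=[S:3])[CH2:7][CH2:8][CH:1]=[CH2:4]`? C7-C8 forms and S3-C4 breaks. C6-S3 rises to a double bond, and so does C4-C1. C7-C6 drops to a single bond, and so does C1-C8. At the transition state the reacting atoms form a ring of six atoms in a boat shape.

How high would one put the climb from the structures alone? The forecaster reasoned that the long bond from sulfur to carbon is weak, and that this should ease the shift. It expected the boat to cost extra energy over a chair. The forecaster thought that the silyl group would neither help nor hinder the shift.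

What would one expect for the reaction energy? The forecaster argued that a strong carbon-carbon pi bond would be traded for a weak thiocarbonyl pi bond, so it expected only a slight release of energy. It thought that the silyl group should steady the product somewhat.

A convention comes before any energy: the level is ωB97M-V/def2-TZVP//B3LYP-D3(BJ)/def2-SVP in the gas phase and the energies are given in electronic energy, unless something else is named; a barrier is counted from the reactant at its lowest located minimum. For this saddle point the calculation finds a barrier of 32.9 kcal/mol in electronic energy above the reactant at its lowest located minimum at ωB97M-V/def2-TZVP//B3LYP-D3(BJ)/def2-SVP in the gas phase. On the height of the climb, the blind forecast of 30.0 kcal/mol for the barrier in electronic energy above the reactant at its lowest located minimum at ωB97M-V/def2-TZVP//B3LYP-D3(BJ)/def2-SVP in the gas phase lies 2.9 kcal/mol under the calculated value. The blind forecast of -3.0 kcal/mol for the reaction energy in electronic energy between the separate, relaxed molecules of the two sides at ωB97M-V/def2-TZVP//B3LYP-D3(BJ)/def2-SVP in the gas phase lies 2.7 kcal/mol under the calculated value.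

What does the kind of energy do to this figure? Going from electronic energy to electronic energy with zero-point energy at B3LYP-D3(BJ)/def2-SVP in the gas phase moves the barrier, counted from the reactant at its lowest located minimum, by 0.2 kcal/mol, which counts as about the same. One kind further, going from electronic energy to enthalpy at B3LYP-D3(BJ)/def2-SVP in the gas phase moves the barrier, counted from the reactant at its lowest located minimum, by 0.8 kcal/mol, which counts as about the same. Next in line stands a barrier of 34.2 kcal/mol in free energy (harmonic, 1 atm) above the reactant at its lowest located minimum at ωB97M-V/def2-TZVP//B3LYP-D3(BJ)/def2-SVP in the gas phase. With the other treatment of the low modes comes a barrier of 33.7 kcal/mol in free energy (low modes after Grimme, 1 atm) above the reactant at its lowest located minimum at ωB97M-V/def2-TZVP//B3LYP-D3(BJ)/def2-SVP in the gas phase.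

The standard state of a free energy for dissolved species is a fixed concentration of one mole per litre in place of a fixed pressure. With that standard state the result is a barrier of 34.2 kcal/mol in free energy (harmonic, 1 M) above the reactant at its lowest located minimum at ωB97M-V/def2-TZVP//B3LYP-D3(BJ)/def2-SVP in the gas phase.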